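The reactant `O=[CH:3][CH2:1][C@H:9]1CN1` is an aziridine, a three-membered ring of two carbons and one nitrogen. Its ring carbon C9 bears the hydrogen H9 and a side chain. In that chain the methylene carbon C1 is bonded to C9 on one side and to the aldehyde carbon C3 on the other. The products are `C=C1CN1`, in which the three-membered ring is kept and a methylene group stands outside it, and `C=O`. With the reacting atoms labelled the step is `O=[CH:3][CH2:1][C@H:9]1CN1>>C1N[C:9]1=[CH2:1].O=[CH2:3]`. The bond C3-C1 breaks and the aldehyde carbon leaves the chain. The bond C9-H9 breaks as well. The bond C3-H9 forms, so the hydrogen ends on the carbonyl carbon and not on the oxygen. The bond C1-C9 rises to a double bond. At the transition state the reacting atoms H9, C9, C1 and C3 form a ring of four atoms.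

From the structures alone, the forecaster reasoned that a four-centre hydrogen transfer should be costly. It reasoned that delivery of the hydrogen to carbon would forgo the polar help of the carbonyl oxygen. The forecaster argued that a double bond outside a small nitrogen ring should make the product high in energy. For both reasons it expected a very high barrier and a late transition state. On the two bonds to hydrogen, the forecaster thought that the bond to the ring carbon would loosen before the bond to the aldehyde carbon took hold. The forecaster pictured no intermediate, and it expected a single transition state in one stage.

Two conventions are needed to follow the path. For the energies, barriers are counted from the minimum at the reactant end of the path; unless something else is named they are given in electronic energy, in the gas phase, at B3LYP-D3(BJ)/def2-SVP. For the bonds, bond orders are Wiberg bond orders in the IAO basis.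

On the way up, the place to look is H9 between its two carbon neighbours, with the chain bond beside it: 25% into the stretch of the path in which the bonds change, the electronic energy at B3LYP-D3(BJ)/def2-SVP in the gas phase stands at 52.4 kcal/mol above the minimum at the reactant end of the path; C3-H9 is 1.59 Å long (bond order 0.15), C9-H9 is 1.22 Å long (0.74), C3-C1 is 1.62 Å long (0.90). The top of the path comes next, and the transition state lies at 48% of the stretch of the path in which the bonds change. The climb to it is a barrier in electronic energy above the minimum at the reactant end of the path at B3LYP-D3(BJ)/def2-SVP in the gas phase that comes to 80.9 kcal/mol. A single-point energy on the same geometry yields a barrier in electronic energy above the minimum at the reactant end of the path at ωB97M-V/def2-TZVP//B3LYP-D3(BJ)/def2-SVP in the gas phase that comes to 85.5 kcal/mol. On the height, the blind forecast of 75.0 kcal/mol for the barrier in electronic energy above the minimum at the reactant end of the path at B3LYP-D3(BJ)/def2-SVP in the gas phase came out 5.9 kcal/mol too low. The blind forecast that the transition state would be late holds: judged by how far the bond changes have come, the transition state is late.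

Beyond the top, the thing to look at is the carbon-carbon bond of the chain and what remains of the old bond to hydrogen: 77% into the stretch of the path in which the bonds change, the electronic energy at B3LYP-D3(BJ)/def2-SVP in the gas phase stands at 62.5 kcal/mol above the minimum at the reactant end of the path; C3-H9 is 1.13 Å long (bond order 0.88), C9-H9 is 2.17 Å long (0.01), C3-C1 is 1.95 Å long (0.33).

Do the bonds change together or one after the other? For the chain bond and the new bond to hydrogen, along the path C3-C1 lags behind C3-H9. Against the old bond to hydrogen the finding is that along the path C3-C1 lags behind C9-H9. The midpoints of the two bonds to H9 can be set side by side: C9-H9 reaches half of its change at 36% of the stretch of the path in which the bonds change, and C3-H9 reaches half of its change at 39% of that stretch. As to these two, the blind forecast that C9-H9 would change before C3-H9 along the path stays open: the calculation does not settle it. The shape of the path as a whole remains: the forecast that the path would run in one stage holds: the path has a single stage.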